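On seeing `CC1(C)CCC[C@@]2(C)CC[C@](C)([OH:9])CC=C12.Cn1cc[n+:8]([C:6](C)=O)c1.CC(C)C(=O)[O-:4]>>CC1(C)CCC[C@@]2(C)CC[C@](C)([O:9][C:6](C)=O)CC=C12.CC(C)C(=O)[OH:4].Cn1cc[n:8]c1`, the forecaster reasoned that O9 should attack C6 and O4 should remove H9. As drawn, the step is an acyl transfer from an acyl imidazolium ion to an alcohol, with a carboxylate taking the proton. The substrate bears its hydroxyl oxygen O9 on a ring carbon that also carries a methyl group. The acetyl methylimidazolium bears its acetyl group on N8, and the isobutyrate carries its negative charge on O4. O9-C6 and H9-O4 form, while C6-N8 and O9-H9 break.

The forecaster pictured the reactants as a tightly bound ion pair. It reasoned that this binding would be partly given up at the saddle point. The forecaster thought that the strongly electrophilic acetyl methylimidazolium should lower the barrier. The isobutyrate was expected to lie close enough to take the proton with no long reorganisation. The forecaster judged that a tertiary O9 between a methyl group and two ring methylene groups should approach C6 with difficulty. The forecaster inferred one barrier from these opposing factors.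

For the two forming bonds, the forecaster argued that O9 should acquire alkoxide character before it could bond firmly. The forecaster reasoned that bonding of O9 to the cationic acyl carbon should make the hydroxyl far more acidic. The proton transfer should be advanced at the transition state, and H9 should lie nearer O4 than O9. The forecaster reasoned that O9-C6 should be long compared with a finished tetrahedral bond and should be clearly engaged, because the electrophile should be strong and the transition state should be somewhat early in heavy-atom motion.

Behind the geometries and energies stands OrbMol v2 (a neural network potential). The potential mimics ωB97M-V/def2-TZVPD. The electronic energies were corrected by a small network trained on related steps at the potential's target DFT level. The zero is the minimum on the reactant side, with gas-phase electronic energy; at the reactant end the molecules form one complex. Across the whole step the calculation yields an energy of reaction of -21.9 kcal/mol from the first minimum to the last, with the products still together as one complex. The climb to the transition state is a barrier of 10.6 kcal/mol. The blind guess of 16.0 kcal/mol for the barrier lies 5.4 kcal/mol over the calculated value. The barrier is counted from one conformer and arrangement of the partners, and a lower one may exist.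

GFN2-xTB provided the bond orders, of Wiberg's kind. The two bonds at C6 carry a bond order of 0.45 for O9-C6 at the saddle and a bond order of 0.78 for C6-N8. The two bonds to the proton carry a bond order of 0.28 for O9-H9 and a bond order of 0.55 for H9-O4.

Turning to distances, the reactant side has a C6-N8 separation of 1.46 Å at the start of the path and O9-H9 measuring 1.00 Å at the path's start. The leaving ring nitrogen is bound through C6-N8 measuring 1.54 Å at the transition state. The attack on the acyl carbon appears as O9-C6 measuring 1.83 Å in the transition state. The guess of 1.75 Å for O9-C6 is 0.08 Å shorter than the calculated value. The ester group of the product has O9-C6 of length 1.36 Å at the end of the path. The carboxylic acid among the products has H9-O4 measuring 0.98 Å at the product end. The proton at the transition state has two contacts, O9-H9 measuring 1.32 Å at the saddle point and H9-O4 measuring 1.11 Å at the transition state. The guess of 1.12 Å for H9-O4 is 0.01 Å longer than the calculated value. Zero-point energy is left out of the electronic energies, and a hydrogen moves in this step. The path ends with the imidazole off the carbon, and a shallow adduct in between cannot be ruled out at the reference level.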